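`C[C:7](=O)[NH2:6].N/[CH:1]=[CH:3]\N`

I start where the forecaster started. The forecaster pictured the amide carbon-nitrogen bond adding across the alkene through a ring of four reacting atoms. It reasoned that a plain alkene and a plain single bond would resist such an addition. The forecaster thought the amino groups on the alkene should ease it. It reasoned that C1 would attack the carbonyl carbon C7 as the opening event. The forecaster expected the amino group on C3 to steady the positive character growing there. It reasoned that the carbonyl oxygen would take up electron density, and that N6 would then become readier to leave C7 and to attack C3. C7-N6 was expected to be stretched but still holding at the saddle point. N6-C3 was expected to be still long there. The forecaster thought that breaking the amide bond would be costly. It reasoned that the product should offer no strong driving force, so the barrier should stay high. It judged bond making and bond breaking to be about equally advanced, so it guessed a central transition state.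

Now I go through it myself, from the drawing. The step is `C[C:7](=O)[NH2:6].N/[CH:1]=[CH:3]\N>>C[C:7](=O)[CH:1](N)[CH:3](N)[NH2:6]`. I need names for the two molecules: partner A is `C[C:7]([NH2:6])=O`, which bears N6 and C7, and partner B is `N/[CH:1]=[CH:3]\N`, which bears C1 and C3. I read off the changes. C7-C1 forms. N6-C3 forms. C7-N6 breaks. The acetyl group ends on C1 and the amino group on C3.

I look at the geometry of the saddle point. I begin with the new carbon-carbon contact, where the optimised structure has a C7-C1 distance of 1.67 Å at the transition state. Then the nitrogen end, where I find an N6-C3 distance of 2.09 Å. The forecast of 2.15 Å for N6-C3 came out 0.06 Å too long, which counts as a hit. Next the amide bond itself. It starts from a C7-N6 distance of 1.36 Å at the reactant end of the path. At the top of the path the structure shows a C7-N6 distance of 1.59 Å at the transition state. On this bond, the forecast of 1.85 Å for C7-N6 came out 0.26 Å too long.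

How far has each bond come? I fix the terms: by bond order is meant the Wiberg bond order in the IAO basis, by charge the IAO charge, at B3LYP-D3(BJ)/def2-SVP. Then I take the bonds one at a time. C7-C1 has made 79% of its change in bond order at the transition state. N6-C3 has made 35% of its change in bond order. C7-N6 has made 38% of its change in bond order. I commit to the sequence: along the path C7-C1 changes before N6-C3, and along the path N6-C3 and C7-N6 change together. I also want the overall position. On average the three forming and breaking bonds stand at 51% of their change in bond order at the transition state. As for where the saddle point lies, the blind forecast that the transition state would be central holds: the saddle point is central.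

I check the flow of electrons between the two molecules. Partner B has given up 0.39 e of charge at the transition state.

Now the energy. I set the convention: energies are given in electronic energy at ωB97M-V/def2-TZVP//B3LYP-D3(BJ)/def2-SVP in the gas phase, unless something else is named, and a barrier is counted from the separated molecules. What does bending each molecule cost? The electronic distortion energy of partner A at B3LYP-D3(BJ)/def2-SVP in the gas phase, 48.7 kcal/mol, is larger than that of partner B, 21.9 kcal/mol. Against that cost stands an electronic interaction energy of -28.7 kcal/mol between the two distorted partners at the transition state at B3LYP-D3(BJ)/def2-SVP in the gas phase. I move on to the height of the step. One functional returns a 46.0 kcal/mol barrier in electronic energy above the separated molecules at M06-2X/def2-TZVP//B3LYP-D3(BJ)/def2-SVP in the gas phase. The reference calculation yields a 44.9 kcal/mol barrier in electronic energy above the separated molecules at ωB97M-V/def2-TZVP//B3LYP-D3(BJ)/def2-SVP in the gas phase. The blind forecast of 42.0 kcal/mol for the barrier in electronic energy above the separated molecules at ωB97M-V/def2-TZVP//B3LYP-D3(BJ)/def2-SVP in the gas phase came out 2.9 kcal/mol too low.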